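What can be read off the drawings before any number is asked for? In `[H]/[N:1]=[C:3](/[C:6](O)=[CH:2]\C)[NH:5]C` the amino nitrogen N5 sits on the amidine carbon C3, which also carries the imine nitrogen N1 and is joined to C6; C6 bears a hydroxyl group and is doubly bonded to C2, which carries a methyl group. In the step N5-C3 breaks and N5-C2 forms, giving `C[CH:2]([C:6](O)=[C:3]=[NH:1])[NH:5]C`. The reacting atoms close a ring of four atoms at the transition state. The second reactant, `[H]/[N:1]=[C:3](/[C:6](O)=[CH:2]\C)[NH2:5]`, differs in one place: N5 carries a hydrogen where the other has a methyl group. The change sits on the migrating atom itself, the one atom that takes part in both the new bond and the broken one.

What would one make of this without a calculation? The forecaster pictured a nitrogen bridging two carbons and sharing its lone pair with both. It reasoned that a methyl group would make this nitrogen a better donor, and that the bridged arrangement should profit from that more than the reactant would. The forecaster thought the added weight and size of the methyl group would matter little in the four-membered ring. It therefore expected the methyl member to have the lower barrier.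

An energy scale has to be fixed now: what follows is electronic energy at ωB97M-V/def2-TZVP on geometries from B3LYP-D3(BJ)/def2-SVP in the gas phase wherever nothing else is named, with each barrier counted from the minimum at the reactant end of the path. On the order of the two members, the blind forecast that the methyl member would have the lower barrier holds: the barrier in electronic energy above the minimum at the reactant end of the path at ωB97M-V/def2-TZVP//B3LYP-D3(BJ)/def2-SVP in the gas phase for the methyl member, 75.1 kcal/mol, is lower than that for the hydrogen member, 77.3 kcal/mol. The size of the gap comes next. The blind forecast of 2.0 kcal/mol for the gap by which the methyl member would lie below the other, both barriers taken in electronic energy above the minimum at the reactant end of the path at ωB97M-V/def2-TZVP//B3LYP-D3(BJ)/def2-SVP in the gas phase, came out 0.2 kcal/mol too small, which counts as a hit. Stated directly, the barrier in electronic energy above the minimum at the reactant end of the path at ωB97M-V/def2-TZVP//B3LYP-D3(BJ)/def2-SVP in the gas phase of the methyl member lies 2.2 kcal/mol below that of the hydrogen member.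

What has to be known about each transition state? For that, the bond orders are of Wiberg's kind, in the IAO basis and the charges are IAO charges, at B3LYP-D3(BJ)/def2-SVP. The forming bond is the one to ask about at the start: the share of its change in bond order that N5-C2 has made at the transition state of the hydrogen member, 58%, and that at the transition state of the methyl member, 58%, are about the same. For the breaking bond, the share of its change in bond order that C3-N5 has made at the transition state of the hydrogen member, 28%, and the share of its change in bond order that N5-C3 has made at the transition state of the methyl member, 29%, are about the same. Within the methyl case, at the transition state of the methyl member, N5-C3 is less advanced than N5-C2, and likewise N5-C2 is further along than C3-N5 at the transition state of the hydrogen member. As to its place along the path, the transition state is central in both members.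

Where does the charge sit? On the substituted atom, the charge on N5 at the transition state of the methyl member, -0.20 e, is more positive than that at the transition state of the hydrogen member, -0.35 e. At the carbon being left, the charge on C3 at the transition state of the hydrogen member, 0.16 e, and that at the transition state of the methyl member, 0.15 e, are about the same, and at the carbon being attacked, the charge on C2 at the transition state of the hydrogen member, 0.04 e, and that at the transition state of the methyl member, 0.02 e, are about the same.

Where does the step end? The calculation finds that the reaction energy in electronic energy between the minima at the two ends of the path at ωB97M-V/def2-TZVP//B3LYP-D3(BJ)/def2-SVP in the gas phase for the methyl member, 33.7 kcal/mol, is higher than that for the hydrogen member, 31.1 kcal/mol.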